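What can be read off the drawings before any energy is named? In `C[N:7]=[N+:6]=[N-:4].COc1cccc([C:8]#[CH:9])c1>>COc1cccc(-[c:8]2[n:4][n:6][n:7](C)[cH:9]2)c1` the azide carries a methyl group on N7, and its other end, N4, is bare. The alkyne has a hydrogen on C9, and the 3-methoxyphenyl group stands on C8. In `C[N:7]=[N+:6]=[N-:4].c1coc([C:8]#[CH:9])n1>>C[n:7]1[n:6][n:4][c:8](-c2ncco2)[cH:9]1` the azide is unchanged, and C8 bears an oxazol-2-yl group in place of that benzene ring. The varied group therefore sits directly on an atom that gains a bond. N7-C9 and N4-C8 form in both reactions. Each product has a ring of five atoms.

What should this swap do to the barrier? The forecaster reasoned that methyl azide would be a weak dipole that should give electron density to the empty orbital of an electron-poor alkyne. It argued that the oxazol-2-yl group would withdraw density from the alkyne through its ring carbon between oxygen and nitrogen. The forecaster thought the meta methoxy group should leave the other alkyne close to one bearing a plain phenyl group. It judged that the five-membered ring should also let N4 reach C8 a little more easily. The forecaster concluded that the oxazol-2-yl alkyne would have the lower barrier, and it guessed a definite size for the gap.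

Energies are given in electronic energy at ωB97M-V/def2-TZVP//B3LYP-D3(BJ)/def2-SVP in the gas phase and a barrier is counted from the separated molecules, unless something else is named. On the order of the two members, the blind forecast that the oxazol-2-yl member would have the lower barrier holds: the barrier in electronic energy above the separated molecules at ωB97M-V/def2-TZVP//B3LYP-D3(BJ)/def2-SVP in the gas phase for the oxazol-2-yl member, 18.5 kcal/mol, is lower than that for the 3-methoxyphenyl member, 20.5 kcal/mol. The blind forecast of 2.0 kcal/mol for the gap by which the oxazol-2-yl member would lie below the other, both barriers taken in electronic energy above the separated molecules at ωB97M-V/def2-TZVP//B3LYP-D3(BJ)/def2-SVP in the gas phase, came out exactly right, which counts as a hit. Set side by side, the barrier in electronic energy above the separated molecules at ωB97M-V/def2-TZVP//B3LYP-D3(BJ)/def2-SVP in the gas phase of the 3-methoxyphenyl member lies 2.0 kcal/mol above that of the oxazol-2-yl member.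

What must be known next is the geometry at the saddle point. The group stands on C8. The bond to ask about is N4-C8, with N7-C9 beside it. How long are they? N4-C8 at the transition state of the 3-methoxyphenyl member, 2.28 Å, is longer than N7-C9, 2.15 Å, and N7-C9 at the transition state of the oxazol-2-yl member, 2.12 Å, is shorter than N4-C8, 2.30 Å.

A distance alone leaves a question open. Bond orders are Wiberg bond orders in the IAO basis, at B3LYP-D3(BJ)/def2-SVP. On that footing, how far has each new bond come? N7-C9 and N4-C8 are about equally far along at the transition state of the 3-methoxyphenyl member, and N7-C9 and N4-C8 are about equally far along at the transition state of the oxazol-2-yl member. What happens when the two members are laid over each other? The two members are about the same in the N7-C9 distance, the N4-C8 distance, the mean share of their change in bond order that the two forming bonds have made and the synchronicity, all at the transition state. And where on the path does the saddle point lie? The transition state is early in both members.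

Where does the step end? The reaction energy in electronic energy between the separate, relaxed molecules of the two sides at ωB97M-V/def2-TZVP//B3LYP-D3(BJ)/def2-SVP in the gas phase for the 3-methoxyphenyl member, -76.5 kcal/mol, is higher than that for the oxazol-2-yl member, -79.3 kcal/mol. One check remains: how much hangs on the level of theory? The barrier in electronic energy above the separated molecules at B3LYP-D3(BJ)/def2-SVP in the gas phase for the 3-methoxyphenyl member, 14.9 kcal/mol, is higher than that for the oxazol-2-yl member, 13.6 kcal/mol.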